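Note to self, one step, forecast first and calculation after. On seeing `[CH2:3]=[O+:6][O-:1].C[C:8](C)=[CH:2]C=O>>C[C:8]1(C)[O:1][O:6][CH2:3][C@@H:2]1C=O`, the forecaster reasoned that a step with no bond to break should release a lot of energy. That release should put the transition state early, with both new bonds still long.

The step drawn here, read from left to right, is a 1,3-dipolar cycloaddition of a carbonyl oxide to an alkene.

Partner A is `[CH2:3]=[O+:6][O-:1]`, which bears O1, C3 and O6, and partner B is `C[C:8](C)=[CH:2]C=O`, which bears C2 and C8.

Now the drawing, atom by atom. In partner A the methylene carbon C3 is double-bonded to O6, and O6 carries the terminal O1. The formal plus sits on O6 and the formal minus on O1. In partner B, C2 holds one hydrogen and the formyl group, while C8 holds the two methyl groups and no hydrogen. Two bonds form: C3-C2 and O1-C8. C3-O6 drops to a single bond, and C2-C8 drops to a single bond. Nothing is drawn as breaking. The product is drawn with a five-membered ring that holds two neighbouring oxygen atoms, with a formyl group on one ring carbon and two methyl groups on the next.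

The forecaster reasoned that O1 should be the nucleophilic end and C8 the electrophilic end. It reasoned that C3 should be electrophilic and that C2 should be the richer alkene carbon. The forecaster judged that this matching should help the barrier. It argued that the two methyl groups on C8 should get in the way of O1 and should also stabilise positive character at C8. The forecaster concluded that O1-C8 should hang back as the longer forming bond, and that C3-C2 should be the more advanced one. It also expected the methyl groups and the cost of organising two partners from a complex to add to the barrier.

Now the saddle point itself. The transition state on this path is exo, with the formyl group s-trans to the reacting C2-C8 double bond. Start with the carbon-carbon contact: the optimised structure has C3-C2 measuring 2.51 Å at the transition state. The forecast of 2.15 Å for C3-C2 came out 0.36 Å too short. The oxygen-carbon contact comes next, with O1-C8 measuring 2.40 Å. The forecast of 2.45 Å for O1-C8 came out 0.05 Å too long, which counts as a hit. But the guess that O1-C8 would be the longer of the two forming bonds did not hold. Closed in the ring, the same two bonds have C3-C2 measuring 1.54 Å at the product end of the path and O1-C8 measuring 1.44 Å.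

Lengths are one measure, and bond order is the other. By bond order is meant the Wiberg bond order in the IAO basis, by charge the IAO charge, at B3LYP-D3(BJ)/def2-SVP. The two forming bonds have C3-C2 with a bond order of 0.17 at the transition state and O1-C8 with a bond order of 0.16. The two bonds drawn double in the partners have C3-O6 with a bond order of 1.47 and C2-C8 with a bond order of 1.57. How far toward the product does that put the new bonds? C3-C2 has covered 15% of the way to its product bond order at the transition state, and O1-C8 has covered 16% of the way to its product bond order. On average the two forming bonds stand at 16% of their change in bond order. O1-C8 and C3-C2 are about equally far along at the transition state. The blind forecast that the transition state would be early holds: the saddle point is early.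

Charges next, each atom beside its own starting value. The terminal oxygen shows O1 with a charge of -0.44 e at the reactant end of the path and then O1 with a charge of -0.42 e at the transition state. The methylene carbon shows C3 with a charge of 0.02 e at the reactant end of the path and then C3 with a charge of 0.03 e at the transition state. The carbon bearing the formyl group shows C2 with a charge of -0.24 e at the reactant end of the path and then C2 with a charge of -0.25 e at the transition state. The carbon bearing the two methyl groups shows C8 with a charge of 0.12 e at the reactant end of the path and then C8 with a charge of 0.14 e at the transition state.

Now to what the approach costs. What follows is free energy (harmonic, 1 atm) at ωB97M-V/def2-TZVP on geometries from B3LYP-D3(BJ)/def2-SVP in the gas phase wherever nothing else is named, with each barrier counted from the complex of the two partners. Bending the partners into shape is one side of the account: the electronic distortion energy of partner A at B3LYP-D3(BJ)/def2-SVP in the gas phase, 2.9 kcal/mol, and that of partner B, 3.6 kcal/mol, are about the same. On the other side stands an electronic interaction energy of -14.3 kcal/mol between the two distorted partners at the transition state at B3LYP-D3(BJ)/def2-SVP in the gas phase.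

For the frontier orbitals, the calculation places the HOMO of partner A at -6.7 eV at B3LYP-D3(BJ)/def2-SVP and the LUMO of partner A at -2.6 eV at B3LYP-D3(BJ)/def2-SVP. For partner B it places the HOMO of partner B at -6.7 eV at B3LYP-D3(BJ)/def2-SVP and the LUMO of partner B at -1.6 eV at B3LYP-D3(BJ)/def2-SVP. The gap from the HOMO of partner A to the LUMO of partner B at B3LYP-D3(BJ)/def2-SVP, 5.1 eV, is larger than the gap from the HOMO of partner B to the LUMO of partner A at B3LYP-D3(BJ)/def2-SVP, 4.2 eV.

Across the whole step comes a -53.2 kcal/mol reaction energy in free energy (harmonic, 1 atm) between the minima at the two ends of the path at ωB97M-V/def2-TZVP//B3LYP-D3(BJ)/def2-SVP in the gas phase.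

That leaves the height of the climb from the complex to the saddle point. The barrier in free energy (harmonic, 1 atm) above the complex of the two partners in the gas phase, always with the saddle point and the minima on both sides as optimised at B3LYP-D3(BJ)/def2-SVP, comes to 4.2 kcal/mol at B3LYP-D3(BJ)/def2-SVP, 4.1 kcal/mol at B3LYP-D3(BJ)/6-31G(d), 3.6 kcal/mol at PBE0-D3(BJ)/def2-SVP, 4.5 kcal/mol at PBE0-D3(BJ)/def2-TZVP and 5.4 kcal/mol at ωB97M-V/def2-TZVP. The blind forecast of 9.0 kcal/mol for the barrier in free energy (harmonic, 1 atm) above the complex of the two partners at ωB97M-V/def2-TZVP//B3LYP-D3(BJ)/def2-SVP in the gas phase came out 3.6 kcal/mol too high.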